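`CC(C)(C)O[C:1]1=[C:2](C)[CH2:7][N:6]=[N:8][CH2:9]1>>CC(C)(C)O[C:1]([C:2](C)=[CH2:7])=[CH2:9].[N:8]#[N:6]`

`C[C:2]1=[C:1](F)[CH2:9][N:8]=[N:6][CH2:7]1>>C[C:2]([C:1](F)=[CH2:9])=[CH2:7].[N:8]#[N:6]`

Taken from left to right as drawn, the one reaction is a retro-Diels-Alder loss of dinitrogen from a 3,6-dihydropyridazine to a diene and so is the other.

Same in both: a single six-membered ring on the left-hand side, two separate molecules on the right-hand side, one of them dinitrogen. Ring order for the tert-butoxy member and the fluoro member alike: C1, C2, C7, N6, N8, C9, closing back on C1, with double bonds at C1-C2 and N6-N8, a methyl group on C2, and C7 and C9 as methylene carbons. The other molecule on the right-hand side is an open-chain diene. C9-N8 and C7-N6 break, so the ring is gone. No pair of atoms is newly joined; the remaining changes are changes of bond order. C9-C1 rises to a double bond, C2-C7 rises to a double bond, and C1-C2 drops to a single bond. N6-N8 is the triple bond of dinitrogen on the right-hand side. One group differs: the tert-butoxy member has tert-butoxy on C1, attached through its oxygen, and the fluoro member has fluoro on C1. On the left-hand side that group sits directly on an atom whose bonds change, at one end of the C1-C2 double bond and next to C9, which carries C9-N8. On the right-hand side it sits on C1, an inner carbon of the diene, on the double bond C9-C1 and next to C2.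

Lower means further towards the negative; at 1.0 kcal/mol or less apart, two reaction energies are too close to call; the same structures, optimised at B3LYP-D3(BJ)/def2-SVP, are used for both kinds of energy, and the harmonic frequencies come from that level; what is compared throughout is the reaction energy at B3LYP-D3(BJ)/def2-SVP in the gas phase; either member's reaction energy is a difference between the separate, relaxed molecules of the two sides: right-hand side less left-hand side; free energy is meant at 298.15 K, with each molecule as an ideal gas at 1 atm; where one molecule becomes two, vibration is traded for the free motion of a further molecule, and the entropy so gained puts the reaction energy in free energy below the electronic one.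

For the reaction energy in electronic energy the calculation returns -30.7 kcal/mol for the tert-butoxy member and -33.4 kcal/mol for the fluoro member; the two differ by 2.7 kcal/mol, with the fluoro member the lower.

Taken in free energy, the reaction energy is -45.0 kcal/mol in the tert-butoxy member's case and -47.5 kcal/mol in the fluoro member's: the fluoro member is lower in reaction energy by 2.5 kcal/mol.

Run the fluoro member's reaction forwards and the tert-butoxy member's backwards, on paper: the energy of that exchange is the fluoro member's reaction energy less the tert-butoxy member's.

The step from electronic energy to free energy changes the reaction energy of the tert-butoxy member by -14.3 kcal/mol and that of the fluoro member by -14.1 kcal/mol; that takes the difference from -2.7 kcal/mol to -2.5 kcal/mol: a change of 0.2 kcal/mol.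

The count for this class covers 315 pairs built from 253 reactions: this change of the kind of energy shifts a reaction energy by 14.8 kcal/mol and the difference within a pair by 0.4 kcal/mol, median sizes; in eight pairs out of ten the difference changes by at most 0.8 kcal/mol; 240 pairs can be ranked in electronic energy, and in free energy the ranking is unchanged in 216, reversed in none and lost, as too close, in 24; that count includes this pair.

For a pair of the class that was not counted, the difference in electronic energy serves as the estimate in free energy, to within 0.8 kcal/mol eight times out of ten; the ranking is kept in 216 of 240 ranked pairs; one reaction energy alone shifts by 14.8 kcal/mol in the median, at least double the 0.4 kcal/mol of a difference; the accuracy of the harmonic treatment is not what these counts test.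

Held against that rule, this pair's difference changes by 0.2 kcal/mol, within the rule's 0.8 kcal/mol; in electronic energy as in free energy, the lower reaction energy belongs to the fluoro member.

How often such an estimate holds was counted on some computed cases of the class; for further cases it may hold less often.

B3LYP-D3(BJ)/def2-SVP puts the electronic reaction energies too high: on the same geometries ωB97M-V/def2-TZVP gives -35.9 kcal/mol for the tert-butoxy member and -38.9 kcal/mol for the fluoro member.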